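The reactant `[C@@H]12SC(S[C@H]3CC[N:2](CCC[CH2:4][Br:9])C3)=C(N2C(=O)[C@@H]1[C@@H](C)O)C(=O)O` has N2 as a ring nitrogen with three carbon neighbours. One of these neighbours opens a chain of four carbons, and the far carbon of that chain, C4, bears Br9. The products are `C[C@@H](O)[C@@H]1[C@@H]2N(C(C(O)=O)=C(S[C@@H]3C[N+:2]4([CH2:4]CCC4)CC3)S2)C1=O` and `[Br-:9]`. Between these drawings, N2-C4 forms and C4-Br9 breaks, N2 gains a formal positive charge, and bromine leaves as an anion.

In kind, the step is a ring closure in which an amine expels bromide from its own chain.

How high should the barrier be? The forecaster reasoned that two neutral groups would become a cation and an anion, so charge separation would be the main cost. It thought that bromide as a leaving group and the amine as a nucleophile would lower the barrier. The forecaster expected the short tether to bend the attack away from a straight line and add some cost.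

What should the transition state look like? The forecaster reasoned that the charge-separated side would lie high in energy, so the transition state would be late. It expected a stretched bond to bromine. It also expected the forming bond to be fairly short, though the ring constraint should keep it from closing fully.

How long are the two bonds in the calculation? The reactant has C4-Br9 at 1.95 Å at the path's start, and the product has N2-C4 measuring 1.50 Å at the product end. The saddle point shows an N2-C4 distance of 1.98 Å and C4-Br9 at 2.52 Å at the saddle point.

The guess of 2.08 Å for N2-C4 proved 0.10 Å too long.

The guess of 2.55 Å for C4-Br9 turned out 0.03 Å too long.

What do the bond orders say of that same picture? GFN2-xTB provided the bond orders, of Wiberg's kind. The computation gives a bond order of 0.35 for N2-C4 at the saddle and a bond order of 0.54 for C4-Br9.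

How high is the climb? Barriers count from the reactant-side minimum, in gas-phase free energy (1 atm, 298 K, Grimme's treatment of low modes), save where noted. Both geometries and energies are those of OrbMol v2, a neural network potential. The calculation puts the step at a barrier of 26.1 kcal/mol. The path was traced from one starting conformer.

The blind guess of 23.0 kcal/mol for the barrier lay 3.1 kcal/mol too low.

Where do the products lie? The step has a reaction energy that comes to -1.9 kcal/mol from the first minimum to the last, where the products remain together as an ion pair. At this level the ion pair lies slightly below the reactant, against the guess that the charge-separated side would lie high in energy. The potential imitates ωB97M-V with def2-TZVPD.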